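`C1CC1/[CH:3]=[CH:2]/[CH:8]=[CH2:4].N#C/[CH:1]=[CH:5]/C#N`

Look at the bonds that have to change, and name them by their atoms. C4-C1 forms and C3-C5 forms; these are the two new single bonds. Inside the diene, C8-C2 rises to a double bond, while C4-C8 drops to a single bond and C2-C3 drops to a single bond. In the other molecule, C1-C5 drops to a single bond.

Who are the two molecules? One is `C1CC1/[CH:3]=[CH:2]/[CH:8]=[CH2:4]`, a butadiene chain that carries a cyclopropyl group on C3. The other is `N#C/[CH:1]=[CH:5]/C#N`, an alkene with a cyano group on each of C1 and C5. The product is `N#C[C@H:1]1[CH2:4][CH:8]=[CH:2][C@@H:3](C2CC2)[C@@H:5]1C#N`, and in it you find the cyclopropyl group on C3 next to the cyano-bearing C5.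

What does the saddle point look like? The reacting atoms form a ring of six atoms there. The saddle point and the minima on both sides were optimised at B3LYP-D3(BJ)/def2-SVP. Every other level you will hear of today is a single point on those geometries.

Now the questions for you to keep in mind. How high is the barrier at the geometry's own level? What do the other two levels make of it? And what of the reaction energy?

A word on conventions: energies are given in electronic energy at B3LYP-D3(BJ)/def2-SVP in the gas phase, unless something else is named, and a barrier is counted from the separated molecules.

Take the barriers, level by level. In the calculation, the barrier in electronic energy above the separated molecules in the gas phase, always with the saddle point and the minima on both sides as optimised at B3LYP-D3(BJ)/def2-SVP, comes to 9.2 kcal/mol at B3LYP-D3(BJ)/def2-SVP, 12.1 kcal/mol at B3LYP-D3(BJ)/def2-TZVP and 10.8 kcal/mol at M06-2X/6-31G(d).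

Then the reaction energies, in the same order. At the geometry's own level you get a reaction energy of -42.1 kcal/mol in electronic energy between the separate, relaxed molecules of the two sides at B3LYP-D3(BJ)/def2-SVP in the gas phase. With the second basis set you get a reaction energy of -35.5 kcal/mol in electronic energy between the separate, relaxed molecules of the two sides at B3LYP-D3(BJ)/def2-TZVP//B3LYP-D3(BJ)/def2-SVP in the gas phase. The third level yields a reaction energy of -49.5 kcal/mol in electronic energy between the separate, relaxed molecules of the two sides at M06-2X/6-31G(d)//B3LYP-D3(BJ)/def2-SVP in the gas phase.

How far apart do the barriers lie, then? For the second level, set against B3LYP-D3(BJ)/def2-SVP, B3LYP-D3(BJ)/def2-TZVP//B3LYP-D3(BJ)/def2-SVP raises the barrier, counted from the separated molecules, by 2.9 kcal/mol, both in electronic energy in the gas phase. For the third, set against B3LYP-D3(BJ)/def2-SVP, M06-2X/6-31G(d)//B3LYP-D3(BJ)/def2-SVP raises the barrier, counted from the separated molecules, by 1.6 kcal/mol, both in electronic energy in the gas phase. Outside that comparison, ωB97M-V/def2-TZVP, which benchmarks usually find more accurate, gives this step a barrier of 14.6 kcal/mol and a reaction energy of -47.0 kcal/mol on the same geometries.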